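Notes to self, on one step: in `CC[C@:6](C)([CH2:4][CH:5]=[CH2:9])[CH:8]=[CH2:3]>>CC/[C:6](C)=[CH:8]/[CH2:3][CH2:9][CH:5]=[CH2:4]` the bond to make is C9-C3 and the bond to break is C4-C6.

The step drawn here, read from left to right, is a Cope rearrangement.

The molecule on the left is an open-chain hydrocarbon with two terminal double bonds and no ring. C6 is a quaternary carbon and, as drawn, a stereocentre. It carries four different groups: a methyl group, an ethyl group, a vinyl group made of C8 and C3, and an allyl group made of C4, C5 and C9.

Trace the reacting atoms along the chain: C3, C8, C6, C4, C5, C9. That run has six atoms. The double bonds C8-C3 and C5-C9 stand at its two ends, and the single bond C4-C6 stands in its middle. C3 and C9 are both terminal methylene carbons, so the new bond joins the two open ends of the run. C4 is a methylene carbon as well, sitting between C6 and C5. C8 and C5 each bear one hydrogen.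

Now the bookkeeping, all in the same step. C9-C3 forms. C4-C6 breaks. C5-C4 rises to a double bond. C6-C8 rises to a double bond. C9-C5 drops to a single bond. C8-C3 drops to a single bond. So one bond forms, one breaks, and the two double bonds end up in new places.

The molecule on the right is again an open-chain diene with no ring. C6 still bears its methyl and ethyl groups, but it is now an alkene carbon, and the stereocentre is gone. The double bond C6-C8 is drawn with the ethyl group trans to C3. C3 and C9 are now two methylene carbons in a row, linking C8 to C5. C5 and C4 make up a terminal vinyl group, with C4 as its methylene end.

Substituents, then: the methyl and ethyl groups on C6 are the only groups on the reacting atoms beyond the atoms of the run itself. The other five atoms carry hydrogens alone. At the saddle point the six reacting atoms form a ring, a chair.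

Energies are electronic, at B3LYP-D3(BJ)/def2-SVP in the gas phase, counted from the minimum at the reactant end of the path; how far a bond has come means the share made of its change in Wiberg bond order between the path's two ends. The barrier comes to 30.1 kcal/mol, the reaction energy to -4.0 kcal/mol. The saddle point has C9-C3 at 2.14 Å (bond order 0.43) and C4-C6 at 2.12 Å (bond order 0.44). There the two forming and breaking bonds have come 49% of their way on the mean; in its class, 509 steps computed alike, the median is 49% and eight of ten lie between 47% and 53%: this step lies inside that span. Of these steps the half with a reaction energy of -2.0 kcal/mol or under has its saddle points at a median of 48%, the other half at 50%: in this class the bonds have come less far at the saddle points of the steps with the lower reaction energies; this step is of the half with the lower reaction energies. Its class beside two others computed alike, in the order of their median reaction energies; each gives that median and the median of how far the bonds have come at the saddle points: 46 steps of the kind a 1,3-dipolar cycloaddition of a nitrile ylide to an alkyne: -91.5 kcal/mol, 16%; 36 steps of the kind a transfer of two hydrogens from an amine borane to an imine: -19.1 kcal/mol, 38%; this step's own class, 509 steps: -2.0 kcal/mol, 49%. Eight of ten or more of the steps of this step's class keep within 4 points of its median; allow for as much on a next step of the class; less far the lower that next step's reaction energy.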